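`COC(=O)[N-:6]/[N+:9](C)=[N:3]/C.C/[CH:1]=[CH:4]\C>>COC(=O)[N:6]1[N:9](C)[N:3](C)[C@H:1](C)[C@@H:4]1C`

`CC(=O)[N-:6]/[N+:9](C)=[N:3]/C.C/[CH:1]=[CH:4]\C>>CC(=O)[N:6]1[N:9](C)[N:3](C)[C@@H:1](C)[C@H:4]1C`

Each of the two reactions drawn here, read from left to right, is a 1,3-dipolar cycloaddition of an azimine to an alkene.

Same in both the methoxycarbonyl member and the acetyl member: the alkene and the three-nitrogen chain. The alkene has a double bond between C1 and C4 and one methyl on each of those carbons, cis as drawn. The chain runs N3, N9, N6. N3 carries a methyl and is double-bonded to N9; N9 carries a methyl and the formal plus charge; N6 carries the formal minus charge and the acyl group. Two bonds form, N3-C1 and N6-C4, the same two in both members. C1-C4 drops to a single bond, N3-N9 drops to a single bond, and no bond breaks. The one change is the group on N6: methoxycarbonyl in the methoxycarbonyl member, acetyl in the acetyl member. It sits directly on a reacting atom: N6 is one end of the new bond N6-C4. Its carbonyl carbon is the atom bonded to N6. That carbonyl carbon carries a methoxy group in the methoxycarbonyl member and a methyl in the acetyl member. Each product is a neutral saturated five-membered ring of N6, N9, N3, C1 and C4, with methyls on N9, N3, C1 and C4 and the varied group on N6.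

Which barrier is the lower is said only for gaps over 1.0 kcal/mol; for either member a barrier is the height above the separated molecules; the barriers are told at B3LYP-D3(BJ)/def2-SVP, in the gas phase, all of them; one set of geometries, from B3LYP-D3(BJ)/def2-SVP, serves both kinds of energy, and the harmonic frequencies come from there too; a free energy here means 298.15 K and an ideal gas at 1 atm for every molecule; from two separated molecules a barrier in free energy also counts the free motion that is lost when the two move as one at the saddle point, which the electronic energy leaves out. Each member's transition state is the endo one; the exo paths are not compared here.

In electronic energy the barrier is 6.3 kcal/mol for the methoxycarbonyl member and 8.2 kcal/mol for the acetyl member; the methoxycarbonyl member's is the lower by 1.9 kcal/mol.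

For the methoxycarbonyl member the barrier in free energy is 21.4 kcal/mol, for the acetyl member it is 23.7 kcal/mol; the methoxycarbonyl member's is the lower by 2.3 kcal/mol.

The methoxycarbonyl member's barrier moves by +15.1 kcal/mol from electronic energy to free energy, the acetyl member's by +15.5 kcal/mol; the acetyl member's barrier less the methoxycarbonyl member's makes a gap of +1.9 kcal/mol before the change and of +2.3 kcal/mol after, a move of 0.4 kcal/mol.

Taking the counted pairs of the class together, 189 pairs of 162 reactions, the same change of the kind of energy moves a barrier by 15.6 kcal/mol in the median and a pair's gap by 0.5 kcal/mol, sizes without sign; eight of ten gaps move by 1.0 kcal/mol or less; among the 117 pairs with a called gap in electronic energy the order is the same in free energy for 98, the other way round for none and too close to call for 19; this pair is among those counted.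

When a further pair of the class is taken up, carry the gap over from electronic energy to free energy unchanged and allow 1.0 kcal/mol, which covers eight cases of ten; a single barrier is another matter: its median move, 15.6 kcal/mol, is at least twice the gap's, 0.5 kcal/mol; the 1.0 kcal/mol comes from the spread of the gaps' moves and holds nothing of the error of the harmonic treatment.

With 0.4 kcal/mol, the move of this pair's gap lies within the 1.0 kcal/mol that eight of ten keep; and the order stands: the lower barrier is the methoxycarbonyl member's in electronic energy and in free energy.

How often such an estimate holds was counted on some computed cases of the class; for further cases it may hold less often.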